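The bonds that change can be read from the labelled reaction, `C1[C:6](=[O:3])[NH:5][CH2:8][CH:1]=[CH:4]1>>[H]/[N:5]=[C:6]1/C[C@@H:4]([CH:1]=[CH2:8])[O:3]1`. The reactant is a six-membered unsaturated lactam; the product is a four-membered ring that holds the oxygen, carries an exocyclic imine and bears a vinyl group. One bond forms, O3-C4, and one bond breaks, C8-N5.

Atom by atom, the IAO charge, at B3LYP-D3(BJ)/def2-SVP, in e at the reactant end of the path, then at the transition state, then at the product end: C4 -0.14, 0.04, 0.10; C1 -0.15, -0.16, -0.13; C8 -0.13, -0.18, -0.28; N5 -0.33, -0.53, -0.48; C6 0.43, 0.40, 0.36; O3 -0.50, -0.49, -0.38. N5 is the ring nitrogen of the amide, bonded to the carbonyl carbon C6 on one side and to the allylic methylene C8 on the other, and among the labelled atoms N5 has become more negative by 0.20 e on the way to the transition state, more than any other. C4 is the alkene carbon next to the unlabelled ring methylene, the carbon that the carbonyl oxygen O3 comes to bind; on the way to the transition state C4 has become more positive by 0.18 e: the largest such shift among the labelled atoms.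

Again reactant end, transition state, product end of the path: the Wiberg orders (IAO basis, at B3LYP-D3(BJ)/def2-SVP) of the bonds that change: O3-C4 0.01, 0.25, 0.89; C8-N5 1.00, 0.17, 0.00; C4-C1 1.91, 1.38, 1.02; C1-C8 1.03, 1.60, 1.97; C6-N5 1.22, 1.60, 1.90; O3-C6 1.71, 1.39, 1.02. The reacting atoms form a ring of six atoms at the transition state, with the allyl unit C4, C1, C8 spanning from the oxygen to the nitrogen of the amide group. Within that ring, at the transition state C8-N5, which breaks, has gone through 83% of its change in bond order, the most among the bonds that form or break, and O3-C4, which forms, through 27%, the least. Over the bonds that form or break (O3-C4 and C8-N5), and not over those that only change their order, the synchronicity at the transition state comes to 0.49; at 1 all of them would have gone through the same share of their change in bond order. Added up over the changing bonds that end at one atom, the Wiberg orders at the reactant end of the path, at the transition state and at the product end come to: N5 (C8-N5 and C6-N5): 2.22, 1.77, 1.90, lowest at the transition state; C4 (O3-C4 and C4-C1): 1.92, 1.63, 1.91, lowest at the transition state. For the passage of the lactam through this six-atom ring the calculation gives a barrier in electronic energy above the minimum at the reactant end of the path at ωB97M-V/def2-TZVP//B3LYP-D3(BJ)/def2-SVP in the gas phase that comes to 81.6 kcal/mol.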